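This molecule is built on a pair of fused pyridine rings. One of these rings carries a hydroxyl group and a methyl-bearing triazole ring, and the other is joined through a single bond to a phenyl ring: `[c:7]1([C:5](F)([F:9])F)ccc[cH:3][c:8]1-[c:4]1[cH:1]cnc2c(c(n[cH:2][c:11]12)-c1[nH]nc(C)n1)O`. The moving part is the bond C4-C8, which links the core at C4 to the phenyl ring at C8. The motion is a rotation around the bond that joins two aromatic rings, through the flat form. Around C4-C8, C1 bears a hydrogen, C11 belongs to a fused ring, C3 bears a hydrogen and C7 bears a trifluoromethyl group. OrbMol v2 (a neural network potential) produced both geometries and energies. In the flat form C11 lines up with C3, and C1 with C7.

The forecaster read C4-C8 as a bond at a site like the one beside the ring fusion in naphthalene. On the core side, the forecaster saw H1 on C1 as a minor neighbour, whereas H2, lying beyond the fusion atom C11, acted as a peri neighbour and made that edge far more crowded than an ordinary ortho hydrogen would. The forecaster reasoned that the flat form paired bulky with less bulky, the trifluoromethyl group sliding past H1 while H3 pressed against the peri region near H2, and judged this the gentler of the two passages even with both clashes at once. Relief, the forecaster supposed, had to come from bending the bond, splaying C4 and C8 outward and puckering both rings. The cost was built in two parts, one for flattening a plain phenyl on a peri position and a comparable one for the trifluoromethyl group passing an ortho hydrogen, partly offset by in-plane bending and rotation of the fluorines. The triazole, the hydroxyl group and the ring nitrogens were set aside as remote, able to change little beyond small electronic effects. Since conjugation could not compete with this crowding, the forecaster took the starting geometry to be close to perpendicular.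

The potential approximates ωB97M-V/def2-TZVPD. What geometry does the turn pass through? At the saddle point the angle between the two ring planes comes to 8°; it is about 80° at the start and about 75° at the end. The guess of 80° for the twist at the start met the computed value. What does the passage cost? Barriers start from the starting minimum, as gas-phase electronic energy. The path passes through a saddle point 23.9 kcal/mol above the start. One starting conformer lies behind the barrier. On the barrier the forecaster said 20.0 kcal/mol, which is 3.9 kcal/mol too low.

Which contacts stand out along the way? On the edge where C11 faces C3, the closest contact at the saddle point is H2···H3 at 1.71 Å. On the edge where C1 faces C7, the closest contact at the transition state is H1···F9 at 2.02 Å. What else moves? The torsion C11-C4-C8-C7 measures 170° at the transition state. The angle C11-C4-C8 is 121° at the start, 126° at the saddle point and 121° at the end. The dihedral angle C8-C7-C5-F9 measures 86° in the transition state, and a turn about C7-C5 comes with the motion. How do the end points compare? End minus start comes to 0.0 kcal/mol, and the two count as level. Only this passage was computed, not the one that brings C11 past C7.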